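`CS[C:1](=[S:7])[O:6][C@H:9]1CCC[CH2:8]1`

The oxygen O6 sits on C9 of a cyclopentane ring, and C8, the ring neighbour of C9, carries the hydrogen H8. O6 is also bonded to C1, which holds the thione sulfur S7 by a double bond and bears a methylthio group. The reaction as drawn is `CS[C:1](=[S:7])[O:6][C@H:9]1CCC[CH2:8]1>>CS[C:1]([SH:7])=[O:6].C1C[CH:9]=[CH:8]C1`.

As drawn, from left to right, this step is a Chugaev elimination.

Which bonds are lost? The H8-C8 bond breaks at one ring carbon and the C9-O6 bond breaks at its neighbour. The ring carbons lose their links to H8 and to O6.

What is new? The former H8 now stands on S7: the H8-S7 bond forms and C1-S7 drops to a single bond. O6-C1 rises to a double bond, which gives the thiol `CS[C:1](=[O:6])[SH:7]`, with C1 bearing a carbonyl oxygen. C8-C9 rises to a double bond, which gives the five-membered ring `C1=CCCC1`.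

Which atoms take part at the saddle point? There the reacting atoms form a ring of six atoms: S7, H8, C8, C9, O6 and C1.

Gas phase, electronic energies, barriers from the reactant at its lowest located minimum; the geometries come from B3LYP-D3(BJ)/def2-SVP.

At B3LYP-D3(BJ)/def2-SVP this step's barrier is 29.6 kcal/mol, at B3LYP-D3(BJ)/def2-TZVP 27.6 kcal/mol: a move by -2.0 kcal/mol.

Among the 105 steps of its class computed alike the median move is -1.6 kcal/mol; between -2.3 kcal/mol and -1.0 kcal/mol lie eight of ten: this step lies inside that span.

For a next step of this class computed alike: add the class's median to the barrier at B3LYP-D3(BJ)/def2-SVP and allow for 0.7 kcal/mol: in eight of ten or more of these steps the sum lay that near the barrier at B3LYP-D3(BJ)/def2-TZVP.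

2.0 kcal/mol is this step's miss with nothing added, 0.4 kcal/mol its miss with the median added (29.6 kcal/mol gives 28.0 kcal/mol, against 27.6 kcal/mol at B3LYP-D3(BJ)/def2-TZVP); the second is within the allowance.

This step is itself among the 105 steps counted.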